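Start at the reactant end of the path, with the two molecules as you see them drawn, and keep your eye on the labels. Here is the whole reaction: `CS(=O)(=O)[N:1]=[N+:7]=[N-:4].c1coc([C:6]#[CH:8])n1>>CS(=O)(=O)[n:1]1[n:7][n:4][c:6](-c2ncco2)[cH:8]1`.

The step drawn here, read from left to right, is a 1,3-dipolar cycloaddition of an azide to an alkyne.

Take the azide on the left, `CS(=O)(=O)[N:1]=[N+:7]=[N-:4]`. You have a chain of three nitrogen atoms. N1 carries the sulfonyl group with its methyl on sulfur, N7 stands in the middle with the formal positive charge, and N4 sits at the tip with the formal negative charge. Now take the alkyne, `c1coc([C:6]#[CH:8])n1`. Its triple bond joins C6 and C8. C8 carries a hydrogen atom, and C6 carries a five-membered ring with one oxygen atom and one nitrogen atom in it.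

Then look across the arrow at `CS(=O)(=O)[n:1]1[n:7][n:4][c:6](-c2ncco2)[cH:8]1`. You will find N1 bonded to C8 and N4 bonded to C6. Two bonds form, N1-C8 and N4-C6, and you can read that straight off the labels. Walk round the new five-membered ring in the product: N1, N7, N4, C6, C8, and back to N1. The sulfonyl group still stands on N1, the hydrogen atom still stands on C8, and the oxygen-containing ring still stands on C6. No atom leaves, so every atom of the two partners is found in the one product.

Before you follow the path, you need two conventions. Here the level is B3LYP-D3(BJ)/def2-SVP in the gas phase, energies are told in electronic energy and a barrier is measured from the complex of the two partners, save where something else is named. The bond orders are of Wiberg's kind, in the IAO basis.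

How far apart are N1 and C8, and N4 and C6, near the start of the stretch in which the bonds change? On the computed path, the point at 4% of the stretch of the path in which the bonds change has an electronic energy at B3LYP-D3(BJ)/def2-SVP in the gas phase of 16.6 kcal/mol above the complex of the two partners, with 2.39 Å for N1-C8 (bond order 0.09), 2.60 Å for N4-C6 (0.07).

Where does the transition state lie? In the calculation, the transition state comes at 30% of the stretch of the path in which the bonds change.

How high is the climb to it? The calculation finds a barrier of 22.1 kcal/mol above the complex of the two partners, in electronic energy at B3LYP-D3(BJ)/def2-SVP in the gas phase. Beside it stands a barrier of 24.7 kcal/mol above the complex of the two partners, in electronic energy at ωB97M-V/def2-TZVP//B3LYP-D3(BJ)/def2-SVP in the gas phase.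

And how far have the two forming bonds come at the transition state? The two forming bonds have made 22% of their change in bond order at the transition state, on average: by that measure (under 40% early, over 60% late) it is early; where it lies on the way, in per cent of the stretch, is another measure. Along the path the bonds change in one stage.

Where do N1-C8 and N4-C6 stand beyond the transition state? The point at 50% of the stretch of the path in which the bonds change has an electronic energy at B3LYP-D3(BJ)/def2-SVP in the gas phase of 15.5 kcal/mol above the complex of the two partners, with 1.90 Å for N1-C8 (bond order 0.59), 2.04 Å for N4-C6 (0.55). The point at 50% of that stretch is not the path's end: its energy stands 78.3 kcal/mol above the minimum at the product end of the path. The calculation gives a reaction energy that comes to -62.8 kcal/mol between the minima at the two ends of the path, in electronic energy at B3LYP-D3(BJ)/def2-SVP in the gas phase.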